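Read the drawing the way you would read any route scheme. `C[N+:9](=[CH2:1])[CH2-:8].C/[CH:2]=[CH:7]/C1CCC1>>C[N:9]1[CH2:1][C@H:2](C)[C@@H:7](C2CCC2)[CH2:8]1` The step drawn here, read from left to right, is a 1,3-dipolar cycloaddition of an azomethine ylide to an alkene.

On the left sit two small partners. In the ylide, N9 carries a methyl group and the positive charge, and it links two methylene ends: C1, drawn double to N9, and C8, drawn single to N9 with the negative charge on it. C1 and C8 bear only hydrogens. The alkene has a different group at each end: C2 carries a methyl group, C7 carries a cyclobutyl ring, and the two groups stand trans across the C2-C7 double bond.

The right-hand side shows what has to happen. C1 joins C2 and C8 joins C7, so two bonds form, C1-C2 and C8-C7. The C2-C7 double bond drops to a single bond, and so does C1-N9. The product has a five-membered ring holding N9, C1, C2, C7 and C8, with the methyl group on N9 and with the other methyl group and the cyclobutyl ring on the neighbouring ring carbons C2 and C7.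

Three things are open: where the top of the climb lies, how high it is, and how the two new bonds share the work. For the numbers, the setting, unless another is named: electronic energy, B3LYP-D3(BJ)/def2-SVP, the gas phase, with a barrier measured from the complex of the two partners. The bond orders are of Wiberg's kind, in the IAO basis and the charges are IAO charges.

Take the pairs C1 and C2, C8 and C7, the atoms that have to join. At 1% of the stretch of the path in which the bonds change, the electronic energy at B3LYP-D3(BJ)/def2-SVP in the gas phase is 1.1 kcal/mol above the complex of the two partners, with C1-C2 at 2.84 Å (bond order 0.08), C8-C7 at 2.84 Å (0.08).

Where on the way does the transition state lie? The transition state lies at 33% of the stretch of the path in which the bonds change. And how far have the bonds come there? Judged by how far the bond changes have come at the transition state, 23% on average (under 40% early, over 60% late), the transition state is early; the per cent of the stretch says where it lies on the way, which is another measure.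

How high is that top? The calculation finds a 3.1 kcal/mol barrier in electronic energy above the complex of the two partners at B3LYP-D3(BJ)/def2-SVP in the gas phase. Beside it stands a 4.8 kcal/mol barrier in electronic energy above the complex of the two partners at ωB97M-V/def2-TZVP//B3LYP-D3(BJ)/def2-SVP in the gas phase.

Do C1-C2 and C8-C7 change together, or one after the other? Along the path C1-C2 and C8-C7 change together. Where does each new bond reach its midpoint? C1-C2 is half changed at 53% of the stretch of the path in which the bonds change, and C8-C7 is half changed at 53% of that stretch. Read as a whole, the path runs in one stage.

Now look again at C1-C2 and C8-C7, the two new bonds. At 96% of the stretch of the path in which the bonds change, the electronic energy at B3LYP-D3(BJ)/def2-SVP in the gas phase is 43.0 kcal/mol below the complex of the two partners, with C1-C2 at 1.73 Å (bond order 0.91), C8-C7 at 1.74 Å (0.90).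

At 96% of that stretch the path is not yet at its end: the energy there lies 16.0 kcal/mol above the minimum at the product end of the path. The calculation gives a reaction energy that comes to -59.0 kcal/mol in electronic energy between the minima at the two ends of the path at B3LYP-D3(BJ)/def2-SVP in the gas phase.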